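We begin at the reactant end of the path, with both molecules on the board as drawn: `C[N-:8][N+:2]#[C:3]C1CC1.COC(=O)[C:7]#[N:5]>>COC(=O)[c:7]1[n:8](C)[n:2][c:3](C2CC2)[n:5]1`. Let us read the left-hand partner, `C[N-:8][N+:2]#[C:3]C1CC1`, atom by atom. A methyl group stands on N8, which carries the formal negative charge. N8 is bonded to N2, which carries the formal positive charge, and N2 is joined to C3 by a triple bond. C3 bears a three-membered carbon ring. The other partner, `COC(=O)[C:7]#[N:5]`, has C7 joined to N5 by a triple bond, and C7 bears the ester group. N5 has no further neighbour.

On the right we draw `COC(=O)[c:7]1[n:5][c:3](C2CC2)[n:2][n:8]1C`, a five-membered ring of three nitrogens and two carbons. Walking round it, we meet C7, N8, N2, C3 and N5, and then C7 again. The methyl group stays on N8, the three-membered ring on C3 and the ester group on C7. Two bonds form, C3-N5 and N8-C7.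

As drawn, from left to right, this step is a 1,3-dipolar cycloaddition of a nitrile imine to a cyano group.

The path runs in one stage.

We fix our terms next. For the energies, unless something else is named, barriers are counted from the complex of the two partners and given in electronic energy, in the gas phase, at B3LYP-D3(BJ)/def2-SVP. For the bonds, by bond order is meant the Wiberg bond order in the IAO basis, by charge the IAO charge.

How high is the barrier on this path? In the calculation the climb comes to a 9.3 kcal/mol barrier above the complex of the two partners, in electronic energy at B3LYP-D3(BJ)/def2-SVP in the gas phase. Beside it stands a 9.3 kcal/mol barrier above the complex of the two partners, in electronic energy at ωB97M-V/def2-TZVP//B3LYP-D3(BJ)/def2-SVP in the gas phase.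

We mark the top on the board, and the next thing to ask is its place. Where does the transition state lie? The transition state comes at 32% of the stretch of the path in which the bonds change. How far have the bond changes come at that point? Judged by how far the bond changes have come at the transition state, 19% on average (under 40% early, over 60% late), the transition state is early; the per cent of the stretch says where it lies on the way, which is another measure.

Now the two new bonds, with N8 and C7 on one side of the board and C3 and N5 on the other. Do N8-C7 and C3-N5 change together, or one after the other? Along the path N8-C7 and C3-N5 change together. Where does each of them reach half of its change? C3-N5 reaches half of its change at 60% of the stretch of the path in which the bonds change, and N8-C7 reaches half of its change at 59% of that stretch.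

We keep our eyes on the atom pairs C3 and N5, N8 and C7. 52% into the stretch of the path in which the bonds change, the electronic energy at B3LYP-D3(BJ)/def2-SVP in the gas phase stands at 3.6 kcal/mol above the complex of the two partners; C3-N5 is 1.97 Å long (bond order 0.52), N8-C7 is 1.95 Å long (0.51).

Next we turn to the same pairs once more, with the chalk at the right of the board. 97% into that stretch the energy stands at -60.0 kcal/mol; C3-N5 is 1.42 Å long (bond order 1.21), N8-C7 is 1.40 Å long (1.20).

The point at 97% of that stretch is not the path's end: its energy stands 21.6 kcal/mol above the minimum at the product end of the path. The calculation finds a reaction energy of -81.6 kcal/mol between the minima at the two ends of the path, in electronic energy at B3LYP-D3(BJ)/def2-SVP in the gas phase.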